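Start with what the drawing shows. In `CC(=O)[C:3]#[N+:9][O-:1]` the carbon C3 carries an acetyl group and is joined to N9, which bears a formal positive charge; N9 in turn is bonded to O1, which bears the negative one. In `CS(=O)(=O)/[CH:8]=[CH:6]/C` the alkene carbon C8 carries the methylsulfonyl group and its neighbour C6 carries a methyl group. The product `CC(=O)[C:3]1=[N:9][O:1][C@@H:6](C)[C@@H:8]1S(C)(=O)=O` holds a ring of five atoms as drawn. To get there, C3-C8 forms and O1-C6 forms. The triple bond C3-N9 drops to a double bond, and C8-C6 drops to a single bond. At the saddle point the reacting atoms form a ring of five atoms.

What has to be fixed before any height is quoted? The convention: energies are given in electronic energy at B3LYP-D3(BJ)/def2-SVP in the gas phase, unless something else is named, and a barrier is counted from the separated molecules. The saddle point and the minima on both sides were optimised at B3LYP-D3(BJ)/def2-SVP; each of the other levels is a single point on those structures.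

A sceptic then asks two things. How far does the number depend on the level that is named beside it? And what is the barrier at each of these levels?

The shifts come before the heights. What happens when the level is the geometry's own but for its dispersion term? Here, set against B3LYP-D3(BJ)/def2-SVP, B3LYP/def2-SVP//B3LYP-D3(BJ)/def2-SVP raises the barrier, counted from the separated molecules, by 9.6 kcal/mol, both in electronic energy in the gas phase. What of the other level that keeps the same basis set? In that case, set against B3LYP-D3(BJ)/def2-SVP, PBE0-D3(BJ)/def2-SVP//B3LYP-D3(BJ)/def2-SVP moves the barrier, counted from the separated molecules, by 0.5 kcal/mol, which counts as about the same, both in electronic energy in the gas phase.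

Next come the two levels that share a functional and differ in basis set. For the one, set against B3LYP-D3(BJ)/def2-SVP, M06-2X/6-31G(d)//B3LYP-D3(BJ)/def2-SVP raises the barrier, counted from the separated molecules, by 5.0 kcal/mol, both in electronic energy in the gas phase. For the other, set against B3LYP-D3(BJ)/def2-SVP, M06-2X/def2-TZVP//B3LYP-D3(BJ)/def2-SVP raises the barrier, counted from the separated molecules, by 9.6 kcal/mol, both in electronic energy in the gas phase. One level remains, and set against B3LYP-D3(BJ)/def2-SVP, ωB97X-D/6-311+G(d,p)//B3LYP-D3(BJ)/def2-SVP raises the barrier, counted from the separated molecules, by 7.5 kcal/mol, both in electronic energy in the gas phase.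

Now the heights themselves. As a start, the calculation finds a barrier of 1.1 kcal/mol in electronic energy above the separated molecules at B3LYP-D3(BJ)/def2-SVP in the gas phase. The single points then follow in the order used above. The list opens with a barrier of 10.7 kcal/mol in electronic energy above the separated molecules at B3LYP/def2-SVP//B3LYP-D3(BJ)/def2-SVP in the gas phase. Next comes a barrier of 1.7 kcal/mol in electronic energy above the separated molecules at PBE0-D3(BJ)/def2-SVP//B3LYP-D3(BJ)/def2-SVP in the gas phase. The pair with the common functional has a barrier of 6.1 kcal/mol in electronic energy above the separated molecules at M06-2X/6-31G(d)//B3LYP-D3(BJ)/def2-SVP in the gas phase and a barrier of 10.7 kcal/mol in electronic energy above the separated molecules at M06-2X/def2-TZVP//B3LYP-D3(BJ)/def2-SVP in the gas phase. The list closes with a barrier of 8.6 kcal/mol in electronic energy above the separated molecules at ωB97X-D/6-311+G(d,p)//B3LYP-D3(BJ)/def2-SVP in the gas phase.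

What does the step return once the ring is made? On the optimised structures the answer is a -53.2 kcal/mol reaction energy in electronic energy between the separate, relaxed molecules of the two sides at B3LYP-D3(BJ)/def2-SVP in the gas phase. The first single point has a -44.0 kcal/mol reaction energy in electronic energy between the separate, relaxed molecules of the two sides at B3LYP/def2-SVP//B3LYP-D3(BJ)/def2-SVP in the gas phase. After it stands a -58.9 kcal/mol reaction energy in electronic energy between the separate, relaxed molecules of the two sides at PBE0-D3(BJ)/def2-SVP//B3LYP-D3(BJ)/def2-SVP in the gas phase. The pair comes to a -59.9 kcal/mol reaction energy in electronic energy between the separate, relaxed molecules of the two sides at M06-2X/6-31G(d)//B3LYP-D3(BJ)/def2-SVP in the gas phase and a -51.8 kcal/mol reaction energy in electronic energy between the separate, relaxed molecules of the two sides at M06-2X/def2-TZVP//B3LYP-D3(BJ)/def2-SVP in the gas phase. The remaining single point has a -53.6 kcal/mol reaction energy in electronic energy between the separate, relaxed molecules of the two sides at ωB97X-D/6-311+G(d,p)//B3LYP-D3(BJ)/def2-SVP in the gas phase.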